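Which bonds have to be made and broken in `C[N-:1][N+:4]#[C:8]c1ccc(F)cc1.CO[C:9]#[CH:3]>>CO[c:9]1[n:1](C)[n:4][c:8](-c2ccc(F)cc2)[cH:3]1`?

Two bonds have to be made, C8-C3 and N1-C9, and none has to be broken. As drawn, from left to right, this step is a 1,3-dipolar cycloaddition of a nitrile imine to an alkyne. Take the first molecule, `C[N-:1][N+:4]#[C:8]c1ccc(F)cc1`, as a chain of three atoms. N1 bears the negative charge and a methyl group, N4 in the middle bears the positive charge, and C8 is joined to N4 by a triple bond and carries a phenyl ring with fluorine at the para position. The second molecule, `[CH:3]#[C:9]OC`, has a triple bond between C3 and C9. C3 is the terminal carbon and bears one hydrogen, and C9 bears a methoxy group through its oxygen. The new bonds join the ends of the chain to the ends of that triple bond: C8 takes C3, and N1 takes C9. This closes the five-membered ring of the product, `CO[c:9]1[cH:3][c:8](-c2ccc(F)cc2)[n:4][n:1]1C`, with the atoms in the sequence N1, N4, C8, C3, C9. Neither triple bond remains in the drawing, and C8-N4 and C3-C9 are now bonds of the ring. Both formal charges are gone as well. The methoxy group on C9 now stands next to the methylated N1, and the fluorophenyl ring on C8 stands next to C3. N4 carries no substituent.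

One level serves throughout, B3LYP-D3(BJ)/def2-SVP, and the energies are electronic; barriers are heights above the separated molecules; the geometries are those optimised in the gas phase, and a solvent model enters by single-point energies on them. For this step the calculation gives a barrier of 3.8 kcal/mol in the gas phase and of 6.5 kcal/mol in a conductor-like polarizable continuum model of acetonitrile, and the shift is +2.7 kcal/mol. Among the steps counted for the class, 341 in all, the same change of medium shifts the barrier by +2.1 kcal/mol in the median, and by +1.3 kcal/mol to +3.1 kcal/mol in eight of ten; this step belongs to those counted and lies within that span. Where a further step of this class comes in, the class's rule gives that step's barrier in the conductor-like model of acetonitrile as the one in the gas phase plus 2.1 kcal/mol, in most cases within 1.0 kcal/mol, the span's greatest distance from the median; what the margin covers is the shift's spread among the counted steps, not a model's error. This step's barrier by the rule is 3.8 kcal/mol plus 2.1 kcal/mol, which is 5.9 kcal/mol, and the calculation in the conductor-like model of acetonitrile has 6.5 kcal/mol, so that 0.6 kcal/mol lies between the two, inside the margin; with nothing added the gap would be 2.7 kcal/mol.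

How often such an estimate holds was counted on some computed cases of the class; for further cases it may hold less often.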